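A: Start with what the forecaster could see. It had the drawn reactant `C[C@@H](CO)[NH:5][CH:3]=O`, the two products `C[C@@H](CO)[N:5]=[C:3]=O` and `[H][H]`, the list of bonds that change, and the method and medium. It had no energy, no length and no bond order from the calculation.

B: And the drawing alone says what?

A: N5 carries H5, and C3, the formyl carbon next to it, carries H3. C3-H3 breaks, N5-H5 breaks, H5-H3 forms. The alkyl group on N5, with its methyl and hydroxymethyl branches, is the same on both sides of the arrow.

B: Four reacting atoms, then. How did the reasoning go from there?

A: The forecaster pictured the four atoms closing into a tight ring. It reasoned that the two hydrogens would have to meet almost side-on while both old bonds stretch at once. The overlap for the new bond was expected to be poor in such an arrangement. The forecaster argued that the stabilisation of the amide would have to be given up on the way. It thought that the formyl hydrogen would be a reluctant hydride donor. The barrier was therefore expected to be very high for a single step.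

B: What of the substituent on nitrogen?

A: The forecaster judged that it should change little at the reacting centre.

B: And the geometry of the saddle point?

A: Both breaking bonds were expected to be clearly stretched there. The forecaster assumed that the products would lie above the reactant, and it inferred that the transition state would be shifted toward them. The position it guessed was late.

B: Then the geometry comes next. Where does C3-H3 begin?

A: The optimised reactant has a C3-H3 distance of 1.12 Å at the reactant end of the path. At the saddle point the same pair shows a C3-H3 distance of 1.50 Å at the transition state. The forecast of 1.50 Å for C3-H3 came out exactly right, which counts as a hit.

B: Now the bond on nitrogen.

A: The starting structure shows an N5-H5 distance of 1.01 Å at the reactant end of the path, and the saddle point has an N5-H5 distance of 1.40 Å at the transition state. On this second stretch, the forecast of 1.40 Å for N5-H5 came out exactly right, which counts as a hit.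

B: How close are the two hydrogens at that point?

A: The calculation finds an H5-H3 distance of 1.00 Å, against an H5-H3 distance of 0.76 Å at the product end of the path.

B: Lengths are one measure. I would want bond orders too, with the scheme named.

A: A word on terms: by bond order is meant the Wiberg bond order in the IAO basis, by charge the IAO charge, at B3LYP-D3(BJ)/def2-SVP. For the two breaking bonds, C3-H3 has made 59% of its change in bond order at the transition state, and N5-H5 has made 65% of its change in bond order. For the new bond, H5-H3 has made 35% of its change in bond order.

B: And the bond between N5 and C3, which is drawn single in the reactant and double in the product?

A: It stands at a bond order of 1.57 for N5-C3 at the transition state.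

B: What do the three forming and breaking bonds give as a whole?

A: On average the three forming and breaking bonds stand at 53% of their change in bond order. Computed alongside is a synchronicity of 0.83 at the transition state, and along the path the bonds change in one stage.

B: That brings us to the position of the saddle point.

A: The blind forecast that the transition state would be late does not hold: the saddle point is central.

B: Do the charges on the two hydrogens move?

A: H3 starts with a charge of 0.10 e on H3 at the reactant end of the path and reaches a charge of -0.08 e on H3 at the transition state. H5 goes from a charge of 0.26 e on H5 at the reactant end of the path to a charge of 0.25 e on H5 at the transition state.

B: Now the energies. State the convention before any number.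

A: For what comes next, the level is ωB97M-V/def2-TZVP//B3LYP-D3(BJ)/def2-SVP in the gas phase and the energies are given in electronic energy, unless something else is named; a barrier is counted from the minimum at the reactant end of the path. Across the path lies a reaction energy of 26.9 kcal/mol in electronic energy between the minima at the two ends of the path at ωB97M-V/def2-TZVP//B3LYP-D3(BJ)/def2-SVP in the gas phase.

B: How high is the climb at the other two methods?

A: The geometry method itself yields a barrier in electronic energy above the minimum at the reactant end of the path at B3LYP-D3(BJ)/def2-SVP in the gas phase that comes to 84.0 kcal/mol. A second functional gives a barrier in electronic energy above the minimum at the reactant end of the path at M06-2X/def2-TZVP//B3LYP-D3(BJ)/def2-SVP in the gas phase that comes to 86.6 kcal/mol.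

B: And the one that the barrier estimate is judged against?

A: There the step has a barrier in electronic energy above the minimum at the reactant end of the path at ωB97M-V/def2-TZVP//B3LYP-D3(BJ)/def2-SVP in the gas phase that comes to 85.7 kcal/mol. The blind forecast of 82.0 kcal/mol for the barrier in electronic energy above the minimum at the reactant end of the path at ωB97M-V/def2-TZVP//B3LYP-D3(BJ)/def2-SVP in the gas phase came out 3.7 kcal/mol too low.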